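Read from the structures as drawn, the reaction `Fc1c(F)c(F)c([C:2]([CH:7]=[C:1]=[O:4])=[O:10])c(F)c1F.C[C:5]#[CH:3]>>C[c:5]1[o:10][c:2](-c2c(F)c(F)c(F)c(F)c2F)[cH:7][c:1](=[O:4])[cH:3]1` places a pentafluorophenyl group on C2, a methyl group on C5 and a hydrogen on each of C3 and C7. In `[O:4]=[C:1]=[CH:7][C:2](=[O:10])c1c(F)c(F)c(F)c(F)c1F`, C2 is a carbonyl carbon: it holds O10 by a double bond, and it holds the pentafluorophenyl group and C7 by single bonds. C7 is doubly bonded to C1, and C1 is doubly bonded to O4. The atoms C7, C1 and O4 form a ketene unit bound directly to the carbonyl group at C2. Five of the six carbons of the aryl ring bear fluorine, and the sixth is the point of attachment, so both carbons next to that point carry fluorine. In `[CH:3]#[C:5]C`, C5 and C3 are joined by a triple bond; C5 carries the methyl group and C3 carries the hydrogen. O10 and C1 are the two ends of the four-atom chain O10, C2, C7, C1. The step drawn here, read from left to right, is a [4+2] cycloaddition of an alpha-oxoketene with an alkyne to a 4H-pyran-4-one.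

Two bonds form, and they join the ends of that chain to the alkyne. O10-C5 forms between the carbonyl oxygen and the methyl-bearing carbon, and C1-C3 forms between the ketene carbon bearing O4 and the hydrogen-bearing carbon. The bonds of the chain are redrawn in the same step. O10-C2 drops to a single bond, C2-C7 rises to a double bond and C7-C1 drops to a single bond. C5-C3, a triple bond in the alkyne, is a double bond as drawn in the product. On both sides of the arrow, O4 is doubly bonded to C1. The product `C[c:5]1[cH:3][c:1](=[O:4])[cH:7][c:2](-c2c(F)c(F)c(F)c(F)c2F)[o:10]1` has a six-membered ring of one oxygen and five carbons. Going round that ring from the oxygen, the atoms are O10, C2, C7, C1, C3 and C5. The pentafluorophenyl group on C2 and the methyl group on C5 stand on the two carbons bonded to O10, and C1 with its oxygen O4 lies three bonds from O10 in either direction.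

Energies are electronic, at B3LYP-D3(BJ)/def2-SVP in the gas phase, counted from the complex of the two partners; how far a bond has come means the share made of its change in Wiberg bond order between the path's two ends. The barrier comes to 19.5 kcal/mol, the reaction energy to -55.5 kcal/mol. The saddle point has O10-C5 at 2.38 Å (bond order 0.10) and C1-C3 at 1.96 Å (bond order 0.41). The 102 steps of its class, computed alike, have a median of 24% for how far the two forming bonds have come at the saddle point, and eight of ten lie between 15% and 27%; here it is 24% on the mean: this step lies inside that span. Up to a reaction energy of -58.8 kcal/mol, their median, these steps make up the more downhill half, with saddle points at a median of 21%; the other half at 26%: in this class the bonds have come less far at the saddle points of the more downhill steps; this step is of the less downhill half. Beside two other classes computed alike, from the most downhill on, each with its median reaction energy and the median of how far the bonds have come at its saddle points: this step's class, 102 steps: -58.8 kcal/mol, 24%; a transfer of two hydrogens from formic acid to a carbonyl group, drawn as one step, 124 steps: -17.4 kcal/mol, 42%; an ester pyrolysis (syn elimination of an acid from a carboxylic or carbonic ester), 68 steps: +9.2 kcal/mol, 53%. Of every 100 steps of this step's class 0 have the bond in O10-C5's place further along at the saddle point, 81 the one in C1-C3's place, and in 19 the two are level or no call can be made; in this step C1-C3 is the further along. Eight of ten or more of the steps of this step's class keep within 9 points of its median; allow for as much on a next step of the class; less far the more downhill that next step is.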